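Before I touch any number, I look at what hangs on the reacting atoms in `C=C/[CH:2]=[N+:4](/C)[O-:7].FC(F)C[C:5]#[CH:9]>>C=C[C@H:2]1[N:4](C)[O:7][CH:9]=[C:5]1CC(F)F`. C2 carries a vinyl group and one hydrogen, and it is double-bonded to N4. N4 carries a methyl group and O7, with a formal plus charge on N4 and a formal minus charge on O7. On the alkyne, C9 is the open end and holds a hydrogen, while C5 carries a methylene group leading on to a carbon with two fluorines.

The step drawn here, read from left to right, is a 1,3-dipolar cycloaddition of a nitrone to an alkyne.

Two bonds must form, C2-C5 and O7-C9. C2-N4 drops to a single bond and C5-C9 drops to a double bond. The product is a ring of five atoms: C2, N4, O7, C9 and C5. At the saddle point, the reacting atoms form a ring of five atoms.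

The saddle point and the minima on both sides were optimised at B3LYP-D3(BJ)/def2-SVP in the gas phase. Every other level here is a single-point energy on those same structures. When I read a barrier for this step, how much of the number belongs to the level? What does the dispersion term contribute?

Unless something else is named, barriers are counted from the separated molecules and given in electronic energy, in the gas phase, at B3LYP-D3(BJ)/def2-SVP.

The dispersion term comes first: at B3LYP-D3(BJ)/def2-SVP, in electronic energy, the D3(BJ) dispersion term lowers the barrier, counted from the separated molecules, by 8.6 kcal/mol. Next I change the basis set and keep the rest: in electronic energy in the gas phase, the change from B3LYP-D3(BJ)/def2-SVP to B3LYP-D3(BJ)/6-31G(d)//B3LYP-D3(BJ)/def2-SVP moves the barrier, counted from the separated molecules, by 0.7 kcal/mol: the two values count as about the same. Now a second functional on another basis set: in electronic energy in the gas phase, the change from B3LYP-D3(BJ)/def2-SVP to M06-2X/6-311+G(d,p)//B3LYP-D3(BJ)/def2-SVP raises the barrier, counted from the separated molecules, by 4.0 kcal/mol. A third functional goes back to the original basis set: in electronic energy in the gas phase, the change from B3LYP-D3(BJ)/def2-SVP to ωB97X-D/def2-SVP//B3LYP-D3(BJ)/def2-SVP raises the barrier, counted from the separated molecules, by 2.1 kcal/mol. That third functional then gets another basis set: in electronic energy in the gas phase, the change from B3LYP-D3(BJ)/def2-SVP to ωB97X-D/def2-TZVP//B3LYP-D3(BJ)/def2-SVP raises the barrier, counted from the separated molecules, by 7.8 kcal/mol.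

As for the barriers themselves, keeping the structures of the saddle point and of the minima on both sides as B3LYP-D3(BJ)/def2-SVP gave them, the barrier in electronic energy above the separated molecules in the gas phase is 8.8 kcal/mol at B3LYP-D3(BJ)/def2-SVP, 17.4 kcal/mol at B3LYP/def2-SVP, 8.1 kcal/mol at B3LYP-D3(BJ)/6-31G(d), 12.8 kcal/mol at M06-2X/6-311+G(d,p), 10.9 kcal/mol at ωB97X-D/def2-SVP and 16.6 kcal/mol at ωB97X-D/def2-TZVP.

Now the reaction energies, starting from the level of the geometry. The step has a -44.5 kcal/mol reaction energy between the separate, relaxed molecules of the two sides, in electronic energy at B3LYP-D3(BJ)/def2-SVP in the gas phase. Next stands a -37.2 kcal/mol reaction energy between the separate, relaxed molecules of the two sides, in electronic energy at B3LYP/def2-SVP//B3LYP-D3(BJ)/def2-SVP in the gas phase, and behind it a -46.1 kcal/mol reaction energy between the separate, relaxed molecules of the two sides, in electronic energy at B3LYP-D3(BJ)/6-31G(d)//B3LYP-D3(BJ)/def2-SVP in the gas phase. Then comes a -44.3 kcal/mol reaction energy between the separate, relaxed molecules of the two sides, in electronic energy at M06-2X/6-311+G(d,p)//B3LYP-D3(BJ)/def2-SVP in the gas phase, and next to it a -50.8 kcal/mol reaction energy between the separate, relaxed molecules of the two sides, in electronic energy at ωB97X-D/def2-SVP//B3LYP-D3(BJ)/def2-SVP in the gas phase. The series closes with a -43.1 kcal/mol reaction energy between the separate, relaxed molecules of the two sides, in electronic energy at ωB97X-D/def2-TZVP//B3LYP-D3(BJ)/def2-SVP in the gas phase.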